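`CC(=O)[C:5](C)=[N+:4]=[N-:6].CN(C)C(=O)[C:9]#[N:7]`

What has to be made and broken among C5, N4, N6, N7 and C9 in `CC(=O)[C:5](C)=[N+:4]=[N-:6].CN(C)C(=O)[C:9]#[N:7]>>CC(=O)[C@:5]1(C)[N:4]=[N:6][N:7]=[C:9]1C(=O)N(C)C`? The step drawn here, read from left to right, is a 1,3-dipolar cycloaddition of a diazo compound to a nitrile.

Two bonds form, C5-C9 and N6-N7. No bond breaks outright. C5-N4 drops to a single bond, and C9-N7 drops from a triple to a double bond. N4-N6 is drawn as a double bond on both sides of the arrow.

Which molecule brings which of these atoms? The diazo compound `CC(=O)[C:5](C)=[N+:4]=[N-:6]` brings a chain of three, C5, N4 and N6, with N4 in the middle. As drawn, N4 carries a formal positive charge and N6 a formal negative charge. C5 carries no hydrogen: its two substituents are a methyl group and an acetyl group. The nitrile `CN(C)C(=O)[C:9]#[N:7]` brings two atoms, C9 and N7. N7 is the end of the cyano group, and C9 is bonded to the carbonyl carbon of a dimethylamide group.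

Where do the new bonds attach? Each end of the chain meets one end of the cyano group: C5 takes C9, and N6 takes N7. N4 receives no new partner.

What is new in the product `CC(=O)[C@:5]1(C)[N:4]=[N:6][N:7]=[C:9]1C(=O)N(C)C`? It holds a ring of five atoms, running C5, N4, N6, N7, C9, with no formal charge on any atom. C5 now bears four single bonds, to N4, C9, the methyl group and the acetyl group, and it is drawn as a stereocentre. C9 bears the dimethylamide group and a double bond to N7, and N6 bears a double bond to N4.

On geometries from B3LYP-D3(BJ)/def2-SVP throughout: electronic energies in the gas phase, with barriers from the separated molecules. From B3LYP-D3(BJ)/def2-SVP to B3LYP-D3(BJ)/def2-TZVP this step's barrier goes from 14.7 kcal/mol to 18.8 kcal/mol: by +4.1 kcal/mol. Its class, 47 steps computed alike, has a median of +3.2 kcal/mol for that change, with eight of ten from +2.3 kcal/mol to +7.0 kcal/mol: this step lies inside that span. Add the class's median to a barrier at B3LYP-D3(BJ)/def2-SVP: in eight of ten or more of these steps the sum lay within 3.8 kcal/mol of the barrier at B3LYP-D3(BJ)/def2-TZVP; on a next step of the class allow for as much. For this step the sum is 17.9 kcal/mol and the barrier at B3LYP-D3(BJ)/def2-TZVP 18.8 kcal/mol: 0.9 kcal/mol apart, within the allowance; with nothing added the two barriers lie 4.1 kcal/mol apart; this step is itself among the 47 steps counted.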